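Bonds to make and break, by label: in `[H]/N=C\[O:4][C:5](=[CH2:9])[CH:8](C)C>>[H]/N=C\[O+:4]=[C-:5]/[CH2:9][CH:8](C)C`, C8-C9 forms and C8-C5 breaks. A class here gathers steps in which the same bonds change; in this step a carbon-carbon bond forms, a carbon-carbon bond breaks, a carbon-oxygen single bond becomes a double bond and a carbon-carbon double bond becomes a single bond; its fellow members are steps that start from one molecule, from a public data set, recomputed here. The sorting looks at the changing bonds and at which of them share an atom, at nothing beyond in the molecule; the members hold up to 10 non-hydrogen atoms.

The reactant is a single neutral molecule with no ring. O4 links two carbons: on one side the imine carbon, which carries a hydrogen and a double bond to a nitrogen with its own hydrogen; on the other side C5. C5 bears three neighbours: O4, the terminal methylene carbon C9 through a double bond, and C8. C8 is a methine carbon with two methyl groups, an isopropyl group held on C5 by the C8-C5 bond. C8 and C9 are both bonded to C5, one atom apart, and share no bond in the reactant. Of the two other changes, C5-O4 rises to a double bond and C5-C9 drops to a single bond. At the saddle point three of the four labelled atoms form a ring, and the fourth lies outside it. New in the product: the isopropyl group is bonded to C9, giving an isobutyl chain on C5; C5 now bears two neighbours, O4 and C9, and a formal negative charge, and O4 bears a formal positive charge.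

In this class one molecule passes through the saddle point; level, geometries and harmonic frequencies: B3LYP-D3(BJ)/def2-SVP, gas phase; both barriers count from the minimum at the reactant end of the path. Vibrations keep half a quantum each even at absolute zero: the zero-point energy; its change on the way to the saddle point goes into the barrier. This step's barrier is 88.1 kcal/mol in electronic energy and 86.0 kcal/mol with zero-point energy: a correction of -2.1 kcal/mol. -1.9 kcal/mol is the median correction over 65 of the class's steps, and -2.5 kcal/mol to -1.4 kcal/mol holds four in five of them; the step told here lies inside that range. With only the electronic barrier of a further step in hand: take off 1.9 kcal/mol, keep 0.6 kcal/mol as margin; at least four of five counted steps lay inside. Checked on this step itself: 86.2 kcal/mol from the rule, 86.0 kcal/mol from the calculation, a distance of 0.2 kcal/mol, inside the margin.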